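The reactant end of the path, before any bond has started to change, holds a single molecule, `CC(=O)c1ccc([C@@H]2C=CCS2(=O)=O)cc1`, and the step as drawn runs `CC(=O)c1ccc([C@@H:2]2[CH:6]=[CH:4][CH2:7][S:9]2(=O)=O)cc1>>CC(=O)c1ccc(/[CH:2]=[CH:6]\[CH:4]=[CH2:7])cc1.O=[S:9]=O`. As drawn, from left to right, this step is a cheletropic loss of sulfur dioxide from a 3-sulfolene to a diene.

Reading the reactant atom by atom begins with its ring: C2, C6, C4, C7 and S9 close a five-membered ring. S9 is the sulfur of a sulfone: it carries two oxygen atoms, each drawn with a double bond, and it is bonded to two ring carbons, C2 and C7. Those two carbons differ in what they bear. C7 is a methylene group, with two hydrogens and no other substituent. C2 carries one hydrogen and an aryl group, and with four different groups around it, it is a stereocentre, drawn with a defined configuration. The aryl group is a benzene ring with an acetyl group para to C2. C6 and C4 are the two alkene carbons, each with one hydrogen; C6 is the neighbour of C2, and C4 the neighbour of C7.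

Between this molecule and the products, C2-S9 breaks and C7-S9 breaks, two bonds to the one sulfur atom, and S9 leaves with both of its oxygen atoms as sulfur dioxide, `O=S=O`. C2-C6 rises to a double bond, C4-C7 rises to a double bond, and C6-C4 drops to a single bond. No bond forms between atoms that are unbonded in the reactant: C2, C6, C4 and C7 stay linked as one chain. The organic product, `[CH2:7]=[CH:4]/[CH:6]=[CH:2]\c1ccc(C(C)=O)cc1`, is an open-chain diene. C7 is now its methylene end, and C2 is its other end, bearing the aryl group and one hydrogen. C2 has ceased to be a stereocentre, and the double bond C2-C6 is drawn with the aryl group and C4 on the same side. The benzene ring and the acetyl group are drawn alike on the two sides of the arrow.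

How far along the path from reactant to products does the saddle point lie, judged by C2-S9 and C7-S9?

At B3LYP-D3(BJ)/def2-SVP in the gas phase: electronic energies, counted from the minimum at the reactant end of the path; a bond's progress is the share made of its change in Wiberg bond order between the path's two ends. The barrier comes to 18.5 kcal/mol, the reaction energy to +1.1 kcal/mol. The saddle point in numbers: C2-S9 2.48 Å (bond order 0.25) and C7-S9 2.24 Å (bond order 0.39). There the two breaking bonds have come 57% of their way on the mean; in its class, 408 steps computed alike, the median is 54% and eight of ten lie between 50% and 58%: this step lies at the upper edge of that span, within a point of its end. Halved at the median of their reaction energies, +1.1 kcal/mol, these steps show a median of 54% at the saddle points of the half with the lower reaction energies and of 55% in the other half: within a point of each other: in this class the two halves do not part; this step is of the half with the lower reaction energies. From class to class: of the 87 classes computed alike, the third whose median reaction energies are the most downhill (-107.9 kcal/mol to -31.5 kcal/mol) has its classes' saddle points at a median of 27%, the middle third 39%, the third at the uphill end (-9.5 kcal/mol to +39.7 kcal/mol) 51%; this step's class, at +1.1 kcal/mol, is of the last third; for related steps textbooks know this direction, the more downhill the earlier the saddle point, as the Hammond postulate. Eight of ten or more of the steps of this step's class keep within 4 points of its median; allow for as much on a next step of the class. With the geometries unchanged, a better level, ωB97M-V/def2-TZVP, gives this step a barrier of 33.8 kcal/mol and a reaction energy of +13.8 kcal/mol. At ωB97M-V/def2-TZVP the median reaction energy for this step's class would be about +14 kcal/mol in place of +1.1 kcal/mol.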